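Three groups can be read off around the reacting atoms of `[N-:1]=[N+:7]=[CH:5][C:6](=O)[CH2:3]COC(F)(F)F`. C6 is a ketone carbon: it carries the carbonyl oxygen and has two carbon neighbours, C5 and C3. C5 is the diazo carbon; it bears one hydrogen and is joined to N7, which is joined in turn to the terminal N1, with a formal positive charge on N7 and a formal negative charge on N1. C3 is a methylene carbon on the other side of the carbonyl group. From C3 the chain continues through a second methylene group to an ether oxygen, and that oxygen carries a trifluoromethyl group.

The whole change is drawn as `O=[C:6]([CH:5]=[N+:7]=[N-:1])[CH2:3]COC(F)(F)F>>[N:1]#[N:7].O=[C:6]=[CH:5][CH2:3]COC(F)(F)F`. In this one step C5-N7 breaks and N7 departs with N1, while C3-C6 breaks and C3-C5 forms. The methylene carbon C3 thereby moves from the carbonyl carbon to the neighbouring carbon. C6-C5 rises to a double bond, and N7-N1 rises to a triple bond. Two products result. One is `[N:1]#[N:7]`, molecular nitrogen, which holds N1 and N7 and no carbon. The other is `O=[C:6]=[CH:5][CH2:3]COC(F)(F)F`, a ketene: C6 keeps the oxygen and has C5 as its sole carbon neighbour, and C5 keeps its hydrogen and carries C3. The carbons read C5, C6, C3 along the chain of the reactant and C6, C5, C3 along the chain of the ketene. The second methylene group stays attached to C3, and the ether oxygen with its trifluoromethyl group stays at the end of the chain.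

This reaction's class has a card, which rests on 56 reactions of our own computing; each is, as drawn, a Wolff rearrangement, and has a path that joins its two ends; all of them start from a diazoketone in which a primary carbon shifts (Wolff). At ωB97M-V/def2-TZVP//B3LYP-D3(BJ)/def2-SVP in the gas phase, all energies are electronic; a barrier counts from the minimum at the reactant end of the path. From 33.0 kcal/mol to 36.1 kcal/mol run the middle eight tenths of the card's barriers; the median of all is 34.0 kcal/mol. As an estimate for a member left out, the median of the others has a mean absolute error of 1.0 kcal/mol; for 88% of the members it lies within two kcal/mol. Left out in its turn, this reaction is given 34.0 kcal/mol. Its calculated barrier is 34.7 kcal/mol. This barrier lies inside the span in which eight of ten of the card's barriers lie. At 0.7 kcal/mol too low, the estimate's miss is about as large as the card's mean error of 1.0 kcal/mol. At the saddle point, for C3-C5 eight of ten of the card's reactions have 2.20 Å to 2.24 Å, the card estimates 2.22 Å, and the calculation gives 2.21 Å; for C3-C6 eight of ten of the card's reactions have 1.59 Å to 1.64 Å, the card estimates 1.60 Å, and the calculation gives 1.60 Å; for C5-N7 eight of ten of the card's reactions have 2.11 Å to 2.23 Å, the card estimates 2.19 Å, and the calculation gives 2.21 Å. By how far its bonds have changed, this is a central transition state.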